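`FC(F)(F)[C:4]([O:2][C@@H:7](C1CC1)[CH:1]=[CH2:6])=[NH:9]`

A: The trifluoromethyl group sits on C4, which also bears O2 and N9. The cyclopropyl group sits on C7, the carbon joined to O2 and C1, and C6 is a bare methylene end. The reaction as drawn is `FC(F)(F)[C:4]([O:2][C@@H:7](C1CC1)[CH:1]=[CH2:6])=[NH:9]>>FC(F)(F)[C:4](=[O:2])[NH:9][CH2:6]/[CH:1]=[CH:7]\C1CC1`.

B: What changes?

A: As drawn, from left to right, this step is a [3,3]-sigmatropic rearrangement of an allylic imidate to an amide (the Overman type).

A: N9-C6 forms and O2-C7 breaks. C4-O2 rises to a double bond and N9-C4 drops to a single bond. C7-C1 rises to a double bond and C1-C6 drops to a single bond. At the transition state the reacting atoms form a ring of six atoms, a chair.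

B: What would one expect of the climb from those two groups?

A: The forecaster reasoned that the trifluoromethyl group would weaken the carbon-oxygen bond and lower the barrier. It reasoned that the cyclopropyl group would stabilize partial positive character on C7 and help as well. The forecaster expected the cis alkene to force that group into a pseudoaxial position and raise the barrier of this chair.

B: And the far end of the step?

A: The forecaster expected a clearly downhill step because the amide should be much more stable than the imidate. It reasoned that the shift of the alkene from terminal to internal would help, and that the cis alkene would temper this slightly.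

B: So how high is the barrier?

A: For the energies, what follows is electronic energy at ωB97M-V/def2-TZVP on geometries from B3LYP-D3(BJ)/def2-SVP in the gas phase wherever nothing else is named, with each barrier counted from the reactant at its lowest located minimum. The calculation finds a barrier of 35.8 kcal/mol in electronic energy above the reactant at its lowest located minimum at ωB97M-V/def2-TZVP//B3LYP-D3(BJ)/def2-SVP in the gas phase. The blind forecast of 29.0 kcal/mol for the barrier in electronic energy above the reactant at its lowest located minimum at ωB97M-V/def2-TZVP//B3LYP-D3(BJ)/def2-SVP in the gas phase lies 6.8 kcal/mol under the calculated value.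

B: And once the vibrations count?

A: With the zero-point term the calculation has a barrier of 34.4 kcal/mol in electronic energy with zero-point energy above the reactant at its lowest located minimum at ωB97M-V/def2-TZVP//B3LYP-D3(BJ)/def2-SVP in the gas phase. Enthalpy brings a barrier of 34.1 kcal/mol in enthalpy above the reactant at its lowest located minimum at ωB97M-V/def2-TZVP//B3LYP-D3(BJ)/def2-SVP in the gas phase. Free energy brings a barrier of 35.6 kcal/mol in free energy (harmonic, 1 atm) above the reactant at its lowest located minimum at ωB97M-V/def2-TZVP//B3LYP-D3(BJ)/def2-SVP in the gas phase.

B: What does the treatment after Grimme do to the soft modes?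

A: It gives each vibration an entropy between that of a harmonic oscillator and that of a free rotor, the softer the vibration the closer to the rotor, while zero-point energy and enthalpy stay harmonic. That treatment yields a barrier of 35.1 kcal/mol in free energy (low modes after Grimme, 1 atm) above the reactant at its lowest located minimum at ωB97M-V/def2-TZVP//B3LYP-D3(BJ)/def2-SVP in the gas phase.

B: Same geometries, other levels?

A: The barrier in electronic energy above the reactant at its lowest located minimum in the gas phase, always with the saddle point and the minima on both sides as optimised at B3LYP-D3(BJ)/def2-SVP, comes to 30.4 kcal/mol at B3LYP-D3(BJ)/def2-SVP, 36.3 kcal/mol at M06-2X/6-311+G(d,p), 35.0 kcal/mol at PBE0-D3(BJ)/def2-SVP, 33.3 kcal/mol at PBE0-D3(BJ)/def2-TZVP and 35.8 kcal/mol at ωB97M-V/def2-TZVP.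

B: And with a continuum around the molecule?

A: Going from the gas phase to the SMD (solvation model based on density) continuum model of acetonitrile at B3LYP-D3(BJ)/def2-SVP, in electronic energy, lowers the barrier, counted from the reactant at its lowest located minimum, by 4.5 kcal/mol.

B: Where does the step lead?

A: The path ends with a -15.9 kcal/mol reaction energy in electronic energy between the minima at the two ends of the path at ωB97M-V/def2-TZVP//B3LYP-D3(BJ)/def2-SVP in the gas phase. The blind forecast of -17.0 kcal/mol for the reaction energy in electronic energy between the separate, relaxed molecules of the two sides at ωB97M-V/def2-TZVP//B3LYP-D3(BJ)/def2-SVP in the gas phase lies 1.5 kcal/mol under the calculated value and counts as a hit.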